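Start at the reactant end of the path and read what you have in front of you. The whole step, with labels on the reacting atoms, is `CS(=O)(=O)[N:9]=[N+:1]=[N-:6].N#C[C:7](C#N)=[CH2:3]>>CS(=O)(=O)[N:9]1[N:1]=[N:6][C:7](C#N)(C#N)[CH2:3]1`. As drawn, from left to right, this step is a 1,3-dipolar cycloaddition of an azide to an alkene.

Take the left-hand molecule, `CS(=O)(=O)[N:9]=[N+:1]=[N-:6]`. You have a sulfur bearing a methyl group and two oxygens, and that sulfur is joined to N9. From N9 a chain of nitrogens runs on to N1 and ends at N6, with the formal plus charge on N1 and the formal minus charge on N6. Now take its partner, `[CH2:3]=[C:7](C#N)C#N`. Here C3 is a methylene end, C7 carries two cyano groups, and C3 and C7 are linked by a double bond.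

Now read the right-hand side of the drawing. N9-C3 forms, and N6-C7 forms. These two new bonds close a ring of five atoms: N9, N1, N6, C7 and C3. N9-N1 drops to a single bond, and C3-C7 drops to a single bond. The methanesulfonyl group stays outside the ring, attached to N9, and both cyano groups stay outside it too, attached to C7. Keep those labels in view.

What stays open is where on the path the transition state lies and how high it stands. You need two conventions to read the answers. The level is B3LYP-D3(BJ)/def2-SVP in the gas phase, the energies are given in electronic energy and a barrier is counted from the complex of the two partners, unless something else is named. By bond order is meant the Wiberg bond order in the IAO basis, by charge the IAO charge. Along the path the bonds change in one stage.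

Where does the transition state lie? The transition state is reached at 46% of the stretch of the path in which the bonds change. Look there at N9-C3 and N6-C7, the two bonds being made: the point at 46% of the stretch of the path in which the bonds change has an electronic energy at B3LYP-D3(BJ)/def2-SVP in the gas phase of 21.1 kcal/mol above the complex of the two partners, with 1.93 Å for N9-C3 (bond order 0.47), 2.35 Å for N6-C7 (0.26).

How high is that climb? The calculation gives a barrier of 21.1 kcal/mol in electronic energy above the complex of the two partners at B3LYP-D3(BJ)/def2-SVP in the gas phase. Beside it stands a barrier of 24.6 kcal/mol in electronic energy above the complex of the two partners at ωB97M-V/def2-TZVP//B3LYP-D3(BJ)/def2-SVP in the gas phase.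

What is the position of the transition state by bond order? The two forming bonds have made 39% of their change in bond order at the transition state, on average: by that measure (under 40% early, over 60% late) it is early; where it lies on the way, in per cent of the stretch, is another measure.

Stay with the ring atoms N9, N1, N6, C7 and C3. Follow the path on and look again at N9-C3 and N6-C7: the point at 97% of the stretch of the path in which the bonds change has an electronic energy at B3LYP-D3(BJ)/def2-SVP in the gas phase of 0.2 kcal/mol above the complex of the two partners, with 1.50 Å for N9-C3 (bond order 0.93), 1.70 Å for N6-C7 (0.80). The point at 97% of that stretch is not the path's end: its energy stands 5.2 kcal/mol above the minimum at the product end of the path. For the step as a whole, the calculation finds a -5.0 kcal/mol reaction energy in electronic energy between the minima at the two ends of the path at B3LYP-D3(BJ)/def2-SVP in the gas phase.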